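`C/[N+:8]([CH2-:2])=[CH:5]/C.Cl[C:9]#[CH:6]`

Bonds to make: C5-C9 and C2-C6. Two bonds form in this step, and nothing breaks completely: C5-N8 drops to a single bond, and C9-C6 drops from triple to double. The step as drawn: `C/[N+:8]([CH2-:2])=[CH:5]/C.Cl[C:9]#[CH:6]>>C[N:8]1[CH2:2][CH:6]=[C:9](Cl)[C@@H:5]1C`.

Now the atoms one by one, for later me. On the left, N8 carries a methyl group and the formal plus charge. It is double-bonded to C5, a carbon with one hydrogen and one methyl group, and singly bonded to C2, a methylene end with the formal minus charge. So C2, N8 and C5 make a chain of three atoms, with C2 and C5 as its two ends. In the other partner, C9 holds the chlorine, C6 holds the hydrogen, and a triple bond joins the two. Note the pairing: C5 goes to the chlorine-bearing C9, and C2 goes to C6, so each end of the chain meets one carbon of the triple bond.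

On the right, the formal charges are gone. The product has a ring of five atoms, going round as N8, C2, C6, C9 and C5, with a double bond between C6 and C9. N8 keeps its methyl group, C9 keeps the chlorine, and C5 is now a stereocentre carrying its methyl group and one hydrogen.

The step drawn here, read from left to right, is a 1,3-dipolar cycloaddition of an azomethine ylide to an alkyne.

Two conventions to keep in mind. Unless the sentence names something else, read every energy as electronic energy at B3LYP-D3(BJ)/def2-SVP in the gas phase and every barrier as measured from the complex of the two partners. Bond orders are Wiberg bond orders in the IAO basis.

The two distances to watch along the path are C5-C9 and C2-C6, the two new bonds. At 1% of the stretch of the path in which the bonds change, the electronic energy at B3LYP-D3(BJ)/def2-SVP in the gas phase is 2.0 kcal/mol above the complex of the two partners, with C5-C9 at 2.76 Å (bond order 0.07), C2-C6 at 2.88 Å (0.07).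

Where does the transition state lie on the way? The transition state comes at 19% of the stretch of the path in which the bonds change. How high does it stand? The climb to it comes out as a barrier of 3.4 kcal/mol in electronic energy above the complex of the two partners at B3LYP-D3(BJ)/def2-SVP in the gas phase, beside a barrier of 4.8 kcal/mol in electronic energy above the complex of the two partners at ωB97M-V/def2-TZVP//B3LYP-D3(BJ)/def2-SVP in the gas phase. How far have the bond changes come at that transition state? Judged by how far the bond changes have come at the transition state, 16% on average (under 40% early, over 60% late), the transition state is early; the per cent of the stretch says where it lies on the way, which is another measure. The path runs in one stage.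

Now C5-C9 and C2-C6 once more, beyond the transition state. At 26% of the stretch of the path in which the bonds change, the electronic energy at B3LYP-D3(BJ)/def2-SVP in the gas phase is 3.0 kcal/mol above the complex of the two partners, with C5-C9 at 2.39 Å (bond order 0.25), C2-C6 at 2.63 Å (0.23). The path goes on beyond the point at 26% of that stretch: the energy there is still 89.8 kcal/mol above the minimum at the product end of the path. For the whole step the calculation gives a reaction energy of -86.8 kcal/mol in electronic energy between the minima at the two ends of the path at B3LYP-D3(BJ)/def2-SVP in the gas phase.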